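`CO[C@H:1]1[C:3](=O)[CH:2]=[C:5]1c1ccncc1>>CO/[CH:1]=[C:5](/c1ccncc1)[CH:2]=[C:3]=O`

`CO[C@@H:1]1[C:3](=O)[CH:2]=[C:5]1O[Si](C)(C)C>>CO/[CH:1]=[C:5](/O[Si](C)(C)C)[CH:2]=[C:3]=O`

Taken from left to right as drawn, the one reaction is an electrocyclic ring opening of a cyclobutenone to a vinylketene and so is the other. In the 4-pyridyl member and the trimethylsiloxy member alike, the left-hand side is a cyclobutenone whose four ring atoms run C1, C3, C2, C5. C3 is the ketone carbon, C1 bears a methoxy group and a hydrogen, and C2 bears a hydrogen and is double-bonded to C5. The right-hand side of both members is an open chain of the same four carbons, running C1, C5, C2, C3, with the methoxy group on one end and the ketene unit at the other. The ring bond C3-C1 breaks. C3-C2 rises to a double bond, and with the oxygen on C3 this makes the ketene unit. C5-C1 rises to a double bond. C2-C5 drops to a single bond. The one group that is changed stands on C5. The 4-pyridyl member carries a pyridine ring, joined through the carbon opposite its ring nitrogen; the trimethylsiloxy member carries an oxygen linked to a silicon atom with three methyl groups. C5 is itself an atom whose bonds change, and the group sits directly on it on each side: on a ring carbon at the left, on an inner chain carbon at the right.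

What is compared throughout is the electronic reaction energy in the gas phase; the structures of reactants and products were optimised once, at B3LYP-D3(BJ)/def2-SVP, and both levels use them; either member's reaction energy is a difference between the reactant and the product, each at its lowest located minimum: right-hand side less left-hand side; lower means more negative or less positive, and a lower member is named only where the two differ by more than 1.0 kcal/mol. The reaction energies at B3LYP/def2-SVP are -6.6 kcal/mol (the 4-pyridyl member) and 3.8 kcal/mol (the trimethylsiloxy member): the 4-pyridyl member is lower in reaction energy by 10.4 kcal/mol. For the reaction energy at B3LYP-D3(BJ)/def2-SVP the calculation returns -5.8 kcal/mol for the 4-pyridyl member and 3.7 kcal/mol for the trimethylsiloxy member; the difference comes to 9.5 kcal/mol, and the lower value belongs to the 4-pyridyl member. The difference, the trimethylsiloxy member's reaction energy less the 4-pyridyl member's, is what a formal exchange would cost or give: the trimethylsiloxy member's reaction forwards together with the 4-pyridyl member's backwards. The 4-pyridyl member's reaction energy shifts by +0.8 kcal/mol between B3LYP/def2-SVP and B3LYP-D3(BJ)/def2-SVP; the trimethylsiloxy member's shifts by -0.1 kcal/mol; the difference between the two changes by 0.9 kcal/mol, from +10.4 kcal/mol to +9.5 kcal/mol. For 350 pairs from 307 reactions of the class, the median shift of a reaction energy is 0.6 kcal/mol in size, the median change of a difference 0.4 kcal/mol; eight in ten differences change by 0.8 kcal/mol or less; a lower member is named at B3LYP/def2-SVP in 253 pairs; at B3LYP-D3(BJ)/def2-SVP that member stays lower in 238, gives way in none, and the call is too close in 15; this pair was itself counted. For a pair of the class that was not counted, carry the difference at B3LYP/def2-SVP over unchanged; eight times out of ten the difference at B3LYP-D3(BJ)/def2-SVP lies within 0.8 kcal/mol of that; of the 253 ranked pairs the ranking survives in 238; one reaction energy alone shifts by 0.6 kcal/mol in the median, more than the 0.4 kcal/mol of a difference but short of double; the accuracy of either level is not what these counts test. This pair's own difference changes by 0.9 kcal/mol between the two settings, outside the rule's 0.8 kcal/mol; the ranking is the same both times: the 4-pyridyl member lies lower at B3LYP/def2-SVP and at B3LYP-D3(BJ)/def2-SVP.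

How often such an estimate holds was counted on some computed cases of the class; for further cases it may hold less often.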